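Exo or endo: which of these two paths comes to the smaller barrier when this dipole meets this alkene?

Let us put both partners on the board. The dipole is `C[N+:9](=[CH2:4])[CH2-:5]`: N9 sits in the middle and carries a methyl group, C4 and C5 are its two carbon ends, and the formal positive charge stands on N9 with the formal negative charge on C5. The alkene is `C/[CH:3]=[CH:6]\CC#N`: C3 carries a methyl group, and C6 carries a cyanomethyl side chain. The whole step, as drawn, is `C[N+:9](=[CH2:4])[CH2-:5].C/[CH:3]=[CH:6]\CC#N>>C[N:9]1[CH2:4][C@H:3](C)[C@H:6](CC#N)[CH2:5]1`.

Now we walk through the drawing atom by atom. C3 meets C4, and C6 meets C5. C4-C3 forms. C5-C6 forms. Those two new bonds close a ring of five atoms, N9, C4, C3, C6 and C5, the ring of `C[C@H:3]1[CH2:4][N:9](C)[CH2:5][C@H:6]1CC#N`. Meanwhile C4-N9 drops to a single bond, and C3-C6 drops to a single bond.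

Both paths draw exactly these bonds and end in this one product. The fork lies in the name: one path is exo, the other endo, and the group that gives the name is the methyl group on C3. The bond orders are of Wiberg's kind, in the IAO basis, at B3LYP-D3(BJ)/def2-SVP. Three things are open. How do the two new bonds stand at each transition state? What barrier does each path have? And where do the two transition states part company?

We start with the exo path and ask the optimised structure how the two forming bonds compare: C4-C3 at the exo transition state, 2.51 Å, is shorter than C5-C6, 2.55 Å. What does that mean for their progress? At the exo transition state, C4-C3 and C5-C6 are about equally far along.

We put the same two questions to the endo path. For the distances, C4-C3 at the endo transition state, 2.42 Å, is shorter than C5-C6, 2.52 Å. And for the progress, at the endo transition state, C4-C3 and C5-C6 are about equally far along.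

Now we come to the energies. What follows is electronic energy at ωB97M-V/def2-TZVP on geometries from B3LYP-D3(BJ)/def2-SVP in the gas phase, with each barrier counted from the separated molecules, wherever nothing else is named. Setting the two computed paths side by side, the barrier in electronic energy above the separated molecules at ωB97M-V/def2-TZVP//B3LYP-D3(BJ)/def2-SVP in the gas phase on the exo path, -1.6 kcal/mol, and that on the endo path, -1.0 kcal/mol, are about the same. How wide is the gap between them? The barrier in electronic energy above the separated molecules at ωB97M-V/def2-TZVP//B3LYP-D3(BJ)/def2-SVP in the gas phase of the endo path and that of the exo path lie 0.6 kcal/mol apart, which counts as about the same. So what do we write on the board for our opening question? The exo path and the endo path lie too close to name a winner.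

Where, then, do the two transition states part company? We put the two C4-C3 distances next to each other: C4-C3 at the exo transition state, 2.51 Å, is longer than that bond at the endo transition state, 2.42 Å. For the other measures, the two paths are about the same in the C5-C6 distance, the mean share of their change in bond order that the two forming bonds have made and the synchronicity, all at the transition state. Where on the path do the two saddle points lie? The transition state is early in both paths.

What of the energy of the whole step, from the two partners to the ring? The reaction energy in electronic energy between the separate, relaxed molecules of the two sides at ωB97M-V/def2-TZVP//B3LYP-D3(BJ)/def2-SVP in the gas phase on the exo path, -74.7 kcal/mol, and that on the endo path, -74.7 kcal/mol, are about the same. Finally we read the barriers once more on the level that supplied the geometries: the barrier in electronic energy above the separated molecules at B3LYP-D3(BJ)/def2-SVP in the gas phase on the exo path, -4.7 kcal/mol, and that on the endo path, -5.2 kcal/mol, are about the same.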